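`N#Cc1ccc(-[c:2]2[n:7][s:3][c:8](=O)[o:5]2)cc1`

C2-O5 and S3-C8 are the two bonds that have to break, and no bond has to be made between atoms that start apart, in this reaction: `N#Cc1ccc(-[c:2]2[n:7][s:3][c:8](=O)[o:5]2)cc1>>N#Cc1ccc([C:2]#[N+:7][S-:3])cc1.O=[C:8]=[O:5]`. As drawn, from left to right, this step is a loss of carbon dioxide from a 1,3,4-oxathiazol-2-one to a nitrile sulfide. The reactant is a five-membered ring, in which C2 is bonded to N7, N7 to S3, S3 to C8, C8 to O5, and O5 back to C2. C2 also carries a benzene ring, and a cyano group stands on that benzene ring para to C2. C8 lies between S3 and O5 and carries a carbonyl oxygen outside the five-membered ring, the one oxygen without a label in the drawing. The product side has two separate molecules. One is carbon dioxide, made up of C8, O5 and that carbonyl oxygen, and in it C8-O5 rises to a double bond. The other is the nitrile sulfide, an open chain of C2, N7 and S3 on the cyanophenyl group. There C2-N7 is drawn as a triple bond, N7 carries a formal positive charge, and S3 is the end atom of the chain with a formal negative charge. The energies are electronic, in the gas phase; the geometries come from B3LYP-D3(BJ)/def2-SVP and stay the same at both levels; a reaction energy is the difference between the separate, relaxed molecules of the two sides. For this step the calculation gives a reaction energy of 14.7 kcal/mol at B3LYP-D3(BJ)/def2-SVP and of 22.7 kcal/mol at ωB97M-V/def2-TZVP; that is a shift of +8.0 kcal/mol. Among the 261 steps counted for this class, the median shift is +7.5 kcal/mol and eight of ten fall between +6.1 kcal/mol and +9.0 kcal/mol; this step, one of those counted, lies inside that span. As to a further step of the class, the reaction energy at ωB97M-V/def2-TZVP is estimated as the one at B3LYP-D3(BJ)/def2-SVP plus 7.5 kcal/mol, with a margin of 1.5 kcal/mol, that span's farthest reach from its median; that margin is on the change of level alone. Worked on this step, 14.7 kcal/mol plus 7.5 kcal/mol makes 22.2 kcal/mol; at ωB97M-V/def2-TZVP the calculation gives 22.7 kcal/mol; the difference, 0.5 kcal/mol, is inside the margin.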